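`CC(C)[C:5]1=[C:3](C(C)(C)C)[O:8][C:9](=[O:7])[C:10]1=[O:4]`

On the ring of both reactants, C3 carries a tert-butyl group and is joined to the ring oxygen O8, C9 and C10 carry the carbonyl oxygens O7 and O4, and C5 carries the one group that differs. Each ring has five members, four carbons and one oxygen, written as `CC(C)C1=C(C(C)(C)C)OC(=O)C1=O` for the isopropyl member and `CC(C)(C)C1=C(c2ccco2)C(=O)C(=O)O1` for the 2-furyl member. The isopropyl member reacts as `CC(C)[C:5]1=[C:3](C(C)(C)C)[O:8][C:9](=[O:7])[C:10]1=[O:4]>>CC(C)[C:5]([C:3](C(C)(C)C)=[O:8])=[C:10]=[O:4].[C-:9]#[O+:7]`, and the 2-furyl member reacts as `CC(C)(C)[C:3]1=[C:5](c2ccco2)[C:10](=[O:4])[C:9](=[O:7])[O:8]1>>CC(C)(C)[C:3]([C:5](c1ccco1)=[C:10]=[O:4])=[O:8].[C-:9]#[O+:7]`. C9 leaves with O7 as carbon monoxide: O8-C9 and C9-C10 break, C9-O7 rises to a triple bond, O8-C3 rises to a double bond, C10-C5 gains double-bond character, and C5-C3 drops to a single bond. The open-chain product carries a ketene at C5 and C10 and a ketone at C3. The varied group stands on C5, which sits in neither breaking bond. C5 is joined to C3 and to C10, an end of the breaking bond C9-C10.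

From the structures, the forecaster judged that the group on C5 should matter, mistaking C5 for the carbon whose bonding changes most, which is in fact C9. The forecaster reasoned that the 2-furyl ring could conjugate with the forming ketene. That delocalization should stabilize the transition state more than the reactant. An isopropyl group would offer only weaker donation through its carbon-hydrogen bonds. The forecaster expected the 2-furyl member to have the lower barrier. The forecaster reasoned that the gap should be tempered because the ketene would be only partly developed at the transition state and the furan ring should also stabilize the reactant.

Energies are given in electronic energy at ωB97M-V/def2-TZVP//B3LYP-D3(BJ)/def2-SVP in the gas phase, unless something else is named, and a barrier is counted from the reactant at its lowest located minimum. The blind forecast that the 2-furyl member would have the lower barrier holds: the barrier in electronic energy above the reactant at its lowest located minimum at ωB97M-V/def2-TZVP//B3LYP-D3(BJ)/def2-SVP in the gas phase for the isopropyl member, 34.0 kcal/mol, is higher than that for the 2-furyl member, 31.5 kcal/mol. On the size of the gap, the blind forecast of 2.0 kcal/mol for the gap by which the 2-furyl member would lie below the other, both barriers taken in electronic energy above the reactant at its lowest located minimum at ωB97M-V/def2-TZVP//B3LYP-D3(BJ)/def2-SVP in the gas phase, came out 0.5 kcal/mol too small, which counts as a hit. Between the two members, the barrier in electronic energy above the reactant at its lowest located minimum at ωB97M-V/def2-TZVP//B3LYP-D3(BJ)/def2-SVP in the gas phase of the isopropyl member lies 2.5 kcal/mol above that of the 2-furyl member.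

Bond orders are Wiberg bond orders in the IAO basis, at B3LYP-D3(BJ)/def2-SVP. Attention turns to O8-C9 and C9-C10, the two bonds that break. The two members are about the same in the mean share of their change in bond order that the two breaking bonds have made, the share of its change in bond order that O8-C9 has made, the share of its change in bond order that C9-C10 has made and the synchronicity, all at the transition state. The transition state is late in both members. The step ends at the ketene and carbon monoxide, and the reaction energy in electronic energy between the separate, relaxed molecules of the two sides at ωB97M-V/def2-TZVP//B3LYP-D3(BJ)/def2-SVP in the gas phase for the 2-furyl member, 16.0 kcal/mol, is higher than that for the isopropyl member, 14.3 kcal/mol. For the barriers, one comparison remains: the barrier in electronic energy above the reactant at its lowest located minimum at B3LYP-D3(BJ)/def2-SVP in the gas phase for the 2-furyl member, 34.8 kcal/mol, and that for the isopropyl member, 34.6 kcal/mol, are about the same.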